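`COC[CH2:3][CH2:2][O:9][C:7](C)=[O:5]`

H3-O5, H3-C3 and C2-O9 are the bonds to make and break in `COC[CH2:3][CH2:2][O:9][C:7](C)=[O:5]>>COC[CH:3]=[CH2:2].C[C:7](=[O:9])[OH:5]`. As drawn, from left to right, this step is an ester pyrolysis (syn elimination of an acid from a carboxylic or carbonic ester).

The left side is a single molecule, an acetate ester: a three-carbon chain carries the ester oxygen O9 at one end and a methoxy group at the other. The right side holds two molecules, allyl methyl ether and acetic acid. H3-C3 breaks and H3 passes to the carbonyl oxygen O5, where H3-O5 is the new bond of the acid's hydroxyl group. C2-O9 is lost, which parts the acetate unit from the chain. C3-C2 rises to a double bond, the alkene of the ether. O9-C7 rises to a double bond, and C7-O5 drops to a single bond. At the transition state, the reacting atoms form a ring of six atoms. C2 is a methylene carbon, C3 carries a methoxymethyl group, and C7 carries a methyl group.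

By reaction energy is meant the difference between the separate, relaxed molecules of the two sides; the energies are electronic, in the gas phase; the geometries come from B3LYP-D3(BJ)/def2-SVP and stay the same at both levels. This step's reaction energy reads 23.4 kcal/mol at B3LYP-D3(BJ)/def2-SVP and 19.5 kcal/mol at ωB97M-V/def2-TZVP: the reaction energy shifts by -3.9 kcal/mol. Within the class, over 220 counted steps, the same change of level shifts the reaction energy by -2.0 kcal/mol in the median, by -3.3 kcal/mol to -0.9 kcal/mol in eight of ten; this step is among those counted and lies under that span. As to a further step of the class, the class's rule gives that step's reaction energy at ωB97M-V/def2-TZVP as the one at B3LYP-D3(BJ)/def2-SVP less 2.0 kcal/mol; 1.3 kcal/mol is the margin, as far as that span reaches from the median; what the margin covers is the shift's spread among the counted steps, not the error of either level. Applied to this step, the rule turns 23.4 kcal/mol into 21.4 kcal/mol (less 2.0 kcal/mol), against 19.5 kcal/mol at ωB97M-V/def2-TZVP; the difference, 1.9 kcal/mol, is outside the margin.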